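`Brc1ccc([C:3]([CH:1]=[C:9]=[O:8])=[O:4])cc1.[CH:2]#[CH:7]>>Brc1ccc(-[c:3]2[cH:1][c:9](=[O:8])[cH:7][cH:2][o:4]2)cc1`

`CC(=O)OC[C:3](=[O:4])[CH:1]=[C:9]=[O:8].[CH:2]#[CH:7]>>CC(=O)OC[c:3]1[o:4][cH:2][cH:7][c:9](=[O:8])[cH:1]1`

Taken from left to right as drawn, the one reaction is a [4+2] cycloaddition of an alpha-oxoketene with an alkyne to a 4H-pyran-4-one and so is the other.

The 4-bromophenyl member and the acetoxymethyl member share their reacting core. On the left-hand side of each stand two molecules: the alkyne, with C2 triple-bonded to C7, and an alpha-oxoketene, with O4 double-bonded to C3, C3 single-bonded to C1, C1 double-bonded to C9 and C9 double-bonded to O8. On the right-hand side of each stands one molecule, with a six-membered ring of O4, C3, C1, C9, C7 and C2, and O8 as a carbonyl oxygen outside the ring on C9. The right-hand side has two new bonds, O4-C2 and C9-C7, and these close the ring. No pair of atoms bonded on the left is unbonded on the right. As drawn, O4-C3 drops to a single bond, C1-C9 drops to a single bond, C3-C1 rises to a double bond, and C2-C7 goes from triple to double.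

The one changed group is on C3. In the 4-bromophenyl member it is a benzene ring with bromine para to the point of attachment. In the acetoxymethyl member it is a methylene carbon carrying the acetoxy oxygen. On both sides of each reaction the group sits directly on C3, an atom whose bonds change, and next to O4 and C1. The bromine and the acetoxy unit lie further off.

The structures of reactants and products were optimised once, at B3LYP-D3(BJ)/def2-SVP, and their harmonic frequencies come from that level too; reaction energies are ranked with their signs, the more negative being the lower, and not ranked at 1.0 kcal/mol or less apart; either member's reaction energy is a difference between the separate, relaxed molecules of the two sides: right-hand side less left-hand side; neither the level nor the medium changes: each number is a reaction energy at B3LYP-D3(BJ)/def2-SVP in the gas phase; in the zero-point-corrected energy each molecule's electronic energy is raised by the zero-point energy of its harmonic vibrations.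

In electronic energy, -64.3 kcal/mol is computed as the reaction energy of the 4-bromophenyl member, -61.4 kcal/mol as that of the acetoxymethyl member; the 4-bromophenyl member's reaction energy is the lower of the two, by 2.9 kcal/mol.

For the reaction energy in the zero-point-corrected energy the calculation returns -58.1 kcal/mol for the 4-bromophenyl member and -55.1 kcal/mol for the acetoxymethyl member, so that the 4-bromophenyl member lies 3.0 kcal/mol lower.

On paper, the acetoxymethyl member's reaction forwards and the 4-bromophenyl member's backwards add up to an exchange, whose energy is the acetoxymethyl member's reaction energy less the 4-bromophenyl member's.

Between electronic energy and the zero-point-corrected energy the shifts in reaction energy are +6.2 kcal/mol for the 4-bromophenyl member, +6.3 kcal/mol for the acetoxymethyl member; the difference was +2.9 kcal/mol and becomes +3.0 kcal/mol: a change of 0.1 kcal/mol.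

For 333 pairs from 229 reactions of the class, the median shift of a reaction energy is 5.6 kcal/mol in size, the median change of a difference 0.1 kcal/mol; eight in ten differences change by 0.3 kcal/mol or less; for the 217 pairs that can be ranked in electronic energy, the ranking in the zero-point-corrected energy is the same in 214, reversed in none and too close to call in 3; this pair was itself counted.

If a further pair from the class is to be judged, no correction is applied: the difference in electronic energy is taken over in the zero-point-corrected energy, and eight times out of ten that misses by 0.3 kcal/mol or less; the ranking is kept in 214 of 217 ranked pairs; the 0.1 kcal/mol of a difference compares with 5.6 kcal/mol for a reaction energy on its own: at least double; the accuracy of the harmonic treatment is not what these counts test.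

This pair's own difference changes by 0.1 kcal/mol between the two settings, within the rule's 0.3 kcal/mol; the 4-bromophenyl member stays the lower member, in electronic energy and in the zero-point-corrected energy.

How often such an estimate holds was counted on some computed cases of the class; for further cases it may hold less often.

The electronic reaction energies are better taken from ωB97M-V/def2-TZVP, which on the same geometries gives -56.9 kcal/mol for the 4-bromophenyl member and -56.4 kcal/mol for the acetoxymethyl member. By those values the two reaction energies are too close to rank. With zero-point energy, by the same corrections as above, they become -50.7 kcal/mol for the 4-bromophenyl member and -50.1 kcal/mol for the acetoxymethyl member, so there the two reaction energies are too close to rank.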